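This case is drawn as `O=[C:3]=[CH:7]Cl.CCO[CH:4]=[CH2:5]>>CCO[C@@H:4]1[C:3](=O)[C@@H:7](Cl)[CH2:5]1`. The step drawn here, read from left to right, is a [2+2] cycloaddition of a ketene with an alkene to a cyclobutanone. In the ketene `O=[C:3]=[CH:7]Cl`, C7 bears a chlorine and a hydrogen, and its neighbour C3, the central carbon of the cumulated unit, bears the doubly bonded oxygen. In the alkene `[CH2:5]=[CH:4]OCC`, an ethyl vinyl ether, C4 bears the ethoxy oxygen and a hydrogen, while C5 is the methylene end. Two bonds form: C7-C5 joins the chlorine-bearing carbon to the methylene end, and C3-C4 joins the carbonyl carbon to the ethoxy-bearing carbon. C7-C3 drops to a single bond, and C4-C5 drops to a single bond. The product `CCO[C@H:4]1[CH2:5][C@H:7](Cl)[C:3]1=O` has a four-membered ring of C3, C4, C5 and C7, in which the two neighbours of the carbonyl carbon carry the ethoxy group and the chlorine, and both are drawn as stereocentres. The geometries are those optimised in the gas phase, and a solvent model enters by single-point energies on them; the zero of every barrier is the separated molecules; the level is B3LYP-D3(BJ)/def2-SVP throughout, and the kind of energy is electronic. From the gas phase to a conductor-like polarizable continuum model of acetonitrile this step's barrier goes from 16.3 kcal/mol to 13.3 kcal/mol, and the shift is -3.0 kcal/mol. Looking at all 72 counted steps of this class, the shift of the barrier has -3.5 kcal/mol as its median and -5.8 kcal/mol to -1.8 kcal/mol as the span of eight in ten; this step belongs to those counted and lies within that span. Should a further step of the class come up, take 3.5 kcal/mol off the value in the gas phase, and the result estimates that step's barrier in the conductor-like model of acetonitrile; the margin that goes with the estimate is 2.3 kcal/mol (so far does the span reach from its median); such a margin leaves the continuum model's own error aside; more than half of the median shift is margin here (2.3 kcal/mol of 3.5 kcal/mol): the direction carries to a further step, the size much less so. On the present step 16.3 kcal/mol less 3.5 kcal/mol comes out at 12.8 kcal/mol, beside 13.3 kcal/mol computed in the conductor-like model of acetonitrile; the gap, 0.5 kcal/mol, lies inside the margin; without the 3.5 kcal/mol of the rule the gap is 3.0 kcal/mol.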